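In `Fc1cc(F)cc(-[c:1]2nc[cH:8][n:3][n:7]2)c1.FC(F)C[C:2]#[CH:4]>>Fc1cc(F)cc(-[c:1]2nc[cH:8][cH:4][c:2]2CC(F)F)c1.[N:3]#[N:7]` the bonds to be made are C1-C2 and C8-C4, and the bonds to be broken are C1-N7 and N3-C8. The step drawn here, read from left to right, is a Diels-Alder reaction of a triazine or pyridazine with an alkyne in which dinitrogen leaves in the same kinetic step. From the saddle point the path followed at this level leads down to the aromatic ring and dinitrogen and passes the bicyclic adduct's geometry without stopping at a minimum. The six-membered ring of `Fc1cc(F)cc(-[c:1]2nc[cH:8][n:3][n:7]2)c1` is a triazine, and round it run C1, an unlabelled nitrogen, an unlabelled carbon with its hydrogen, C8, N3 and N7. C1 bears a difluorophenyl group, whose two fluorines stand meta to the carbon joined to C1. C8 bears a hydrogen, and N3 and N7 are neighbours that bear no substituent. C1 and C8 stand para to each other across the ring. The other reactant, `[CH:4]#[C:2]CC(F)F`, is a terminal alkyne. C4 is its end carbon and bears a hydrogen. C2 is its inner carbon and bears a difluoroethyl group, a methylene linked to a carbon with two fluorines and a hydrogen. C2-C4 is the triple bond of the alkyne and ends up as a ring bond. N3-N7 is a ring bond of the triazine and ends up as the triple bond of dinitrogen, `[N:3]#[N:7]`. The new ring of `Fc1cc(F)cc(-[c:1]2nc[cH:8][cH:4][c:2]2CC(F)F)c1` is a pyridine, with C2 and C4 in the places of N7 and N3. C1 now stands between the ring nitrogen and C2, and the difluorophenyl group on C1 has the difluoroethyl group on C2 as its neighbour. C4 keeps its hydrogen and is now bonded to C8. Electronic energies in the gas phase, barriers from the separated molecules; both levels on geometries from B3LYP-D3(BJ)/def2-SVP. The barrier of this step: 18.8 kcal/mol at B3LYP-D3(BJ)/def2-SVP; 22.1 kcal/mol at B3LYP-D3(BJ)/def2-TZVP; the move, +3.3 kcal/mol. Among the 296 steps of its class computed alike the median move is +3.5 kcal/mol; between +2.7 kcal/mol and +5.0 kcal/mol lie eight of ten: this step lies inside that span. On a next step computed alike the B3LYP-D3(BJ)/def2-SVP barrier and the class's median together estimate the barrier that B3LYP-D3(BJ)/def2-TZVP would give, allowance 1.5 kcal/mol: in the class itself that held for eight of ten or more of the steps. Before anything is added, this step's two barriers stand 3.3 kcal/mol apart; the class's median added gives a sum of 22.3 kcal/mol, 0.2 kcal/mol away: within the allowance. This step is one of the 296 steps counted.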